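The question is what happens to the cycloaddition of `[N-:1]=[N+:5]=[CH:3]c1ccccc1` with `[CH:8]#[C:9]C(F)(F)F` when the phenyl group on C3 is exchanged for the ethyl group of `CCC=[N+]=[N-]`.

In both members C3 is the diazo carbon, and the varied group sits directly on it, on an atom that gains a bond. The alkyne is the same in both: C9 carries the trifluoromethyl group and C8 carries a hydrogen. Two bonds form, C3-C8 and N1-C9, while C3-N5 drops to a single bond and C8-C9 drops to a double bond. The product is a five-membered ring.

The forecaster reasoned that the trifluoromethyl group would drain electron density from the alkyne, and that the diazo partner would act as the nucleophile. The forecaster reasoned that an ethyl group would push electron density onto C3 and make that carbon a better nucleophile. The forecaster expected conjugation to stabilise the phenyl reactant and expected part of that conjugation to be lost on the way to the transition state. The forecaster concluded that the ethyl member would have the lower barrier, and it guessed a size for the gap between the two.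

Barriers are counted from the separated molecules; unless something else is named they are given in electronic energy, in the gas phase, at ωB97M-V/def2-TZVP//B3LYP-D3(BJ)/def2-SVP. The blind forecast that the ethyl member would have the lower barrier holds: the barrier in electronic energy above the separated molecules at ωB97M-V/def2-TZVP//B3LYP-D3(BJ)/def2-SVP in the gas phase for the ethyl member, 8.6 kcal/mol, is lower than that for the phenyl member, 11.2 kcal/mol. The calculation finds that the barrier in electronic energy above the separated molecules at ωB97M-V/def2-TZVP//B3LYP-D3(BJ)/def2-SVP in the gas phase of the ethyl member lies 2.6 kcal/mol below that of the phenyl member. As to the size of that gap, the blind forecast of 1.5 kcal/mol for the gap by which the ethyl member would lie below the other, both barriers taken in electronic energy above the separated molecules at ωB97M-V/def2-TZVP//B3LYP-D3(BJ)/def2-SVP in the gas phase, came out 1.1 kcal/mol too small, which counts as a hit.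

Now the transition states, bond by bond. Bond orders are Wiberg bond orders in the IAO basis and charges are IAO charges, at B3LYP-D3(BJ)/def2-SVP. The varied group stands on C3. The next bond to ask about is C3-C8. The optimised structures have lengths of 2.24 Å for C3-C8 and 2.33 Å for N1-C9 at the transition state of the phenyl member beside lengths of 2.26 Å for C3-C8 and 2.40 Å for N1-C9 at the transition state of the ethyl member. The two members are about the same in the C3-C8 distance, the charge on C3, the charge on N1, the charge on C8 and the charge on C9, all at the transition state. The other new bond is N1-C9, at the terminal nitrogen of the diazo group. Here N1-C9 at the transition state of the ethyl member, 2.40 Å, is longer than that bond at the transition state of the phenyl member, 2.33 Å. As for the position along the path, the transition state is early in both members.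

The step ends at the ring product, where the reaction energy in electronic energy between the separate, relaxed molecules of the two sides at ωB97M-V/def2-TZVP//B3LYP-D3(BJ)/def2-SVP in the gas phase for the ethyl member, -63.7 kcal/mol, is lower than that for the phenyl member, -57.3 kcal/mol. Taken from the geometry calculation itself, the barrier in electronic energy above the separated molecules at B3LYP-D3(BJ)/def2-SVP in the gas phase for the phenyl member, 8.4 kcal/mol, is higher than that for the ethyl member, 5.8 kcal/mol.

Does the barrier go along with a bond length at the transition state here?

In this pair the lower barrier in electronic energy above the separated molecules at ωB97M-V/def2-TZVP//B3LYP-D3(BJ)/def2-SVP in the gas phase goes with the longer N1-C9 distance at the transition state.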